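On seeing the structures, the forecaster thought of two hydrogen atoms passing at once from one molecule to the other around a closed loop of reacting atoms. What the drawn structures fix can be set down before that reasoning is retold. The reaction is `NC[C:5]#[CH:8].[NH2:6][NH2:9]>>NC[CH:5]=[CH2:8].[H]/[N:6]=[N:9]\[H]`. For the names used below, partner A is `[NH2:6][NH2:9]`, which bears H6, H9, N6 and N9, and partner B is `[CH:8]#[C:5]CN`, which bears C5 and C8. Two bonds form, C5-H9 and C8-H6. Two bonds break, N9-H9 and N6-H6. As drawn, N9-N6 rises to a double bond, and C5-C8 drops to a double bond. The reacting atoms H6, H9, C5, N6, C8 and N9 close a ring of six atoms at the transition state. C5 carries the aminomethyl group, while C8 is the terminal carbon of the alkyne and carries only a hydrogen atom.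

The forecaster reasoned that the aminomethyl group, a saturated spacer, would neither conjugate with the triple bond nor polarise it to any great extent. The two transfers were therefore expected to run essentially side by side. For the barrier, the forecaster argued that the nitrogen-bound hydrogens of the donor molecule would be hard to remove, because its nitrogen-hydrogen bonds should be strong. It reasoned that the one new nitrogen-nitrogen pi bond would repay only part of the cost of breaking two of them. The alkyne was expected to accept hydrogen willingly, since trading a pi bond for two carbon-hydrogen bonds should pay well. The forecaster concluded that the step as a whole should release some energy. It also reasoned that reorganising a ring of six atoms with two hydrogens in flight would keep the barrier above that of pericyclic steps with a better donor. For the geometry, the forecaster pictured forming carbon-hydrogen bonds that would still be stretched beyond their final length, and it pictured breaking nitrogen-hydrogen bonds that would be extended. The changes in bond order were expected to stand near their midpoint, and the forecaster judged that the transition state should be called central.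

The geometry of the optimised saddle point comes first, beginning with the bond from H9 to the substituted carbon. That bond appears as C5-H9 measuring 1.47 Å at the transition state, set against C5-H9 measuring 1.10 Å at the product end of the path. The blind forecast of 1.45 Å for C5-H9 at the transition state was 0.02 Å too short, which counts as a hit. For the two forming bonds side by side, C8-H6 at the transition state, 1.37 Å, is shorter than C5-H9, 1.47 Å. On the nitrogen side the bond to H6 starts as N6-H6 measuring 1.02 Å at the reactant end of the path and is found as N6-H6 measuring 1.26 Å at the transition state. As for this stretched bond, the forecast of 1.25 Å for N6-H6 was 0.01 Å too short, which counts as a hit. Between the two breaking bonds, N6-H6 at the transition state, 1.26 Å, is longer than N9-H9, 1.19 Å.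

The course of the path is the next question: the path runs in one stage. Within it, along the path C8-H6 and C5-H9 change together, and along the path N6-H6 and N9-H9 change together.

How far each bond has come is read from bond orders, and a convention is needed: charges are IAO charges and bond orders are Wiberg bond orders in the IAO basis, at B3LYP-D3(BJ)/def2-SVP. For H9, which leaves N9 and arrives at C5, at the transition state, N9-H9 and C5-H9 are about equally far along. Over the whole set, on average the four forming and breaking bonds stand at 40% of their change in bond order at the transition state. The two bonds that only change their order appear with a bond order of 1.31 for N9-N6 and a bond order of 2.29 for C5-C8. On the position of the saddle point along the path, the blind forecast that the transition state would be central holds: the saddle point is central.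

Charge also moves between the two molecules: partner A has given up 0.16 e of charge at the transition state.

The energies remain, and they too need a convention: unless something else is named, an energy here is an electronic energy at ωB97M-V/def2-TZVP on geometries from B3LYP-D3(BJ)/def2-SVP in the gas phase, and a barrier is counted from the complex of the two partners. The two ends of the path are separated by a reaction energy of -9.2 kcal/mol in electronic energy between the minima at the two ends of the path at ωB97M-V/def2-TZVP//B3LYP-D3(BJ)/def2-SVP in the gas phase. The height of the saddle point depends on the method applied to the fixed geometries. The method of the geometry optimisation itself yields a 37.6 kcal/mol barrier in electronic energy above the complex of the two partners at B3LYP-D3(BJ)/def2-SVP in the gas phase. A second functional returns a 48.5 kcal/mol barrier in electronic energy above the complex of the two partners at M06-2X/def2-TZVP//B3LYP-D3(BJ)/def2-SVP in the gas phase. The reference method of this text gives a 48.0 kcal/mol barrier in electronic energy above the complex of the two partners at ωB97M-V/def2-TZVP//B3LYP-D3(BJ)/def2-SVP in the gas phase. The blind forecast of 40.0 kcal/mol for the barrier in electronic energy above the complex of the two partners at ωB97M-V/def2-TZVP//B3LYP-D3(BJ)/def2-SVP in the gas phase was 8.0 kcal/mol too low.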